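The question: how high is the barrier of the step `[OH+]=C(/[CH:4]=[CH:7]/Cl)/[CH:6]=[CH:3]/c1ccccc1>>OC1=[CH:6][C@H:3](c2ccccc2)[C@@H:7](Cl)[CH+:4]1`, and what does that number depend on when one saddle point can be quoted in several ways?

The one bond to be made is C7-C3, and the drawn reaction breaks none. C7-C4 drops to a single bond, and so do C6-C3 and the protonated C=O, while the bond from the carbonyl carbon to C6 rises to a double bond. The drawn product holds a five-membered ring. In it the phenyl group stands on C3 and the chlorine on C7, and the formal positive charge has passed from the oxygen to C4. As drawn, from left to right, this step is a Nazarov cyclisation.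

What is open can be put as questions. How high does the saddle point lie above the reactant? Where does it stand in each kind of energy? What do other levels and media make of the same saddle point?

Barriers are counted from the reactant at its lowest located minimum; unless something else is named they are given in electronic energy, in the gas phase, at ωB97M-V/def2-TZVP//B3LYP-D3(BJ)/def2-SVP. On that footing the calculation finds a barrier in electronic energy above the reactant at its lowest located minimum at ωB97M-V/def2-TZVP//B3LYP-D3(BJ)/def2-SVP in the gas phase that comes to 25.0 kcal/mol.

Now the kinds of energy, one after the other. Next in line stands a barrier in electronic energy with zero-point energy above the reactant at its lowest located minimum at ωB97M-V/def2-TZVP//B3LYP-D3(BJ)/def2-SVP in the gas phase that comes to 23.9 kcal/mol. After it comes a barrier in enthalpy above the reactant at its lowest located minimum at ωB97M-V/def2-TZVP//B3LYP-D3(BJ)/def2-SVP in the gas phase that comes to 23.3 kcal/mol.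

The quantity that enters the rate constant is the difference between the saddle point and the reactant at a given temperature and standard state, with all thermal motion counted. Treating all modes as harmonic, the calculation arrives at a barrier in free energy (harmonic, 1 atm) above the reactant at its lowest located minimum at ωB97M-V/def2-TZVP//B3LYP-D3(BJ)/def2-SVP in the gas phase that comes to 25.4 kcal/mol. The treatment of the low modes then leads to a barrier in free energy (low modes after Grimme, 1 atm) above the reactant at its lowest located minimum at ωB97M-V/def2-TZVP//B3LYP-D3(BJ)/def2-SVP in the gas phase that comes to 25.0 kcal/mol. The standard state comes next, for the harmonic case with a barrier in free energy (harmonic, 1 M) above the reactant at its lowest located minimum at ωB97M-V/def2-TZVP//B3LYP-D3(BJ)/def2-SVP in the gas phase that comes to 25.4 kcal/mol. With the low modes after Grimme it comes with a barrier in free energy (low modes after Grimme, 1 M) above the reactant at its lowest located minimum at ωB97M-V/def2-TZVP//B3LYP-D3(BJ)/def2-SVP in the gas phase that comes to 25.0 kcal/mol.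

The same geometries can also be taken to other levels. The barrier in electronic energy above the reactant at its lowest located minimum in the gas phase, always with the saddle point and the minima on both sides as optimised at B3LYP-D3(BJ)/def2-SVP, comes to 30.0 kcal/mol at B3LYP-D3(BJ)/def2-SVP, 25.8 kcal/mol at PBE0-D3(BJ)/def2-SVP, 25.6 kcal/mol at PBE0-D3(BJ)/def2-TZVP, 24.7 kcal/mol at ωB97X-D/6-311+G(d,p) and 25.0 kcal/mol at ωB97M-V/def2-TZVP. Set against the geometry's own level, in electronic energy in the gas phase, the change from B3LYP-D3(BJ)/def2-SVP to PBE0-D3(BJ)/def2-SVP//B3LYP-D3(BJ)/def2-SVP lowers the barrier, counted from the reactant at its lowest located minimum, by 4.2 kcal/mol. Going on with the same comparison, in electronic energy in the gas phase, the change from B3LYP-D3(BJ)/def2-SVP to PBE0-D3(BJ)/def2-TZVP//B3LYP-D3(BJ)/def2-SVP lowers the barrier, counted from the reactant at its lowest located minimum, by 4.4 kcal/mol. The third comparison runs the same way: in electronic energy in the gas phase, the change from B3LYP-D3(BJ)/def2-SVP to ωB97X-D/6-311+G(d,p)//B3LYP-D3(BJ)/def2-SVP lowers the barrier, counted from the reactant at its lowest located minimum, by 5.3 kcal/mol.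

The medium remains. Going from the gas phase to a conductor-like polarizable continuum model of toluene at B3LYP-D3(BJ)/def2-SVP, in electronic energy, lowers the barrier, counted from the reactant at its lowest located minimum, by 2.4 kcal/mol. Next, going from the gas phase to the SMD (solvation model based on density) continuum model of toluene at B3LYP-D3(BJ)/def2-SVP, in electronic energy, lowers the barrier, counted from the reactant at its lowest located minimum, by 2.7 kcal/mol. The other solvent comes then: going from the gas phase to a conductor-like polarizable continuum model of acetonitrile at B3LYP-D3(BJ)/def2-SVP, in electronic energy, lowers the barrier, counted from the reactant at its lowest located minimum, by 4.2 kcal/mol. Finally, going from the gas phase to the SMD (solvation model based on density) continuum model of acetonitrile at B3LYP-D3(BJ)/def2-SVP, in electronic energy, lowers the barrier, counted from the reactant at its lowest located minimum, by 5.4 kcal/mol.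

Where does the step lead? The ring closure has a reaction energy in electronic energy between the minima at the two ends of the path at B3LYP-D3(BJ)/def2-SVP in the gas phase that comes to 21.9 kcal/mol. It also has a reaction energy in electronic energy between the minima at the two ends of the path at ωB97M-V/def2-TZVP//B3LYP-D3(BJ)/def2-SVP in the gas phase that comes to 16.0 kcal/mol.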